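I start at the reactant end, with every bond still as drawn. One partner is `OC1[CH2:4][CH:8]1[OH:9]`, a three-membered carbon ring that carries two hydroxyl groups. The other partner is `O=[C:7]=[NH:5]`, a short chain of three heavy atoms with C7 in the middle. The product is `O=[C:7]([NH2:5])[CH2:4]C(O)[CH:8]=[O:9]`, an open chain with an amide group at one end and an aldehyde group at the other.

I list what must happen. C4-C7 forms. N5-H9 forms. C4-C8 breaks, so the small ring opens. O9-H9 breaks. The carbon-oxygen bond C8-O9 rises to a double bond. The carbon-nitrogen bond C7-N5 drops to a single bond. I trace the reacting atoms round: C4, C7, N5, H9, O9, C8, and back to C4. At the transition state they form a ring of six atoms.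

Now my questions. Do the two carbon-carbon changes and the hydrogen transfer run together or one after the other? Where on the path does the transition state lie? How high is the barrier?

I fix the conventions and then move on. For the bonds, bond orders are Wiberg bond orders in the IAO basis and charges are IAO charges. For the energies, barriers are counted from the complex of the two partners; unless something else is named they are given in electronic energy, in the gas phase, at B3LYP-D3(BJ)/def2-SVP.

I walk forward and stop at a point near the start of the stretch. I look at the distance from C4 to C7, at the ring bond beside it, and at where H9 stands between O9 and N5. The calculation finds that at 24% of the stretch of the path in which the bonds change the electronic energy at B3LYP-D3(BJ)/def2-SVP in the gas phase is 39.2 kcal/mol above the complex of the two partners, with C4-C7 at 2.13 Å (bond order 0.24), N5-H9 at 1.83 Å (0.12), C4-C8 at 1.68 Å (0.76), O9-H9 at 0.99 Å (0.74).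

Next question: where is the top? I commit to the computed answer: the transition state comes at 39% of the stretch of the path in which the bonds change. By another yardstick, judged by how far the bond changes have come, the transition state is early. The height there comes out as a 42.9 kcal/mol barrier in electronic energy above the complex of the two partners at B3LYP-D3(BJ)/def2-SVP in the gas phase. On the same geometry, the second treatment yields a 46.4 kcal/mol barrier in electronic energy above the complex of the two partners at ωB97M-V/def2-TZVP//B3LYP-D3(BJ)/def2-SVP in the gas phase.

Now the sequence. I take the carbon skeleton as one pair. Along the path C4-C7 and C4-C8 change together. I take the hydrogen as the other pair. Along the path O9-H9 and N5-H9 change together. Then I set one pair against the other, and along the path C4-C7 changes before N5-H9. Is there a resting place between the two events? In the calculation, the path has a single stage.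

What remains is H9 itself. I move on past the top, to the region where the hydrogen is in flight. I want its distance to O9, its distance to N5, and what is left of the ring bond. Here at 76% of the stretch of the path in which the bonds change the electronic energy at B3LYP-D3(BJ)/def2-SVP in the gas phase is 20.4 kcal/mol above the complex of the two partners, with C4-C7 at 1.64 Å (bond order 0.84), N5-H9 at 1.44 Å (0.49), C4-C8 at 2.06 Å (0.19), O9-H9 at 1.25 Å (0.40).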